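`COC(=O)c1ccccc1OC[C@H](O)C[N@H+:3](Cc1nc2ccccc2[nH]1)[C@@:2](Oc1ccccc1)(OC(C)(C)C)[O-:11].[nH:7]1cccc[c:4]1=[O:9]`

What barrier and what lengths of N7-H7 and H3-O9 does the transition state of the step `COC(=O)c1ccccc1OC[C@H](O)C[N@H+:3](Cc1nc2ccccc2[nH]1)[C@@:2](Oc1ccccc1)(OC(C)(C)C)[O-:11].[nH:7]1cccc[c:4]1=[O:9]>>c1ccc(cc1)O[C@:2]([OH:11])([N:3](Cc1[nH]c2ccccc2n1)C[C@@H](O)COc1c(C(=O)OC)cccc1)OC(C)(C)C.c1[c:4]([OH:9])[n:7]ccc1` have?

The forecaster pictured the pyridone as a carrier working at both ends at once, with N7 handing H7 to O11 and O9 taking H3 from N3. It thought that separated charges on nearby atoms were very unfavourable in the gas phase. It reasoned that the step neutralised both charges and should be strongly downhill. Because the step looked so exothermic, the forecaster expected a low barrier. It judged that the main cost was compressing the contacts between the partners and slightly reorganising the ring. The forecaster argued that no strong bond had to break against an unfavourable driving force.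

It reasoned, mistakenly, that the alkoxide oxygen O11 remained a far stronger base than the pyridone anion; in fact the ammonium nitrogen and the other oxygens on C2 greatly weaken O11 as a base. On that premise, O11 should pull H7 readily, and H7 should sit well away from N7 and close to being shared with O11. The forecaster reasoned that O9 became more basic as N7 lost its proton. It thought the two transfers reinforced each other. The forecaster expected H3-O9 to be short at the saddle point because it judged the contact between H3 and O9 in the reactant to be tight.

The drawing shows a proton relay by way of 2-pyridone which converts a zwitterionic tetrahedral adduct into the neutral one. Both geometries and energies stem from OrbMol v2, a neural network potential. Energies are gas-phase electronic energy, counted from the minimum at the start of the path; in that minimum the molecules lie together as a single complex.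

Energies come next. Between the two sides of the step stands a reaction energy that comes to -0.5 kcal/mol from the first minimum to the last, with the products still together as one complex. At this level, and between these minima, the step is less downhill than the forecaster expected. For the transition state the calculation arrives at a barrier that comes to 7.8 kcal/mol. The blind forecast of 3.0 kcal/mol for the barrier lies 4.8 kcal/mol under the calculated value. Only one starting conformer and arrangement of the partners was followed.

Now the geometry. Wiberg bond orders were taken from GFN2-xTB. N7-H7 is the bond that breaks on the pyridone. The optimised structures have N7-H7 of length 1.03 Å at the reactant end and N7-H7 measuring 1.14 Å in the transition state. The guess of 1.30 Å for N7-H7 is 0.16 Å longer than the calculated value.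

O11-H7 is the new bond on the substrate. Here the calculation returns O11-H7 at 1.00 Å in the path's last minimum and O11-H7 measuring 1.39 Å at the saddle point. Bond orders for this proton are an N7-H7 bond order of 0.61 and an O11-H7 bond order of 0.27. O11 is bonded to C2, and O9 is bonded to C4. At those two bonds the saddle point has a C2-O11 bond order of 1.17 and an O9-C4 bond order of 1.26.

The other proton is H3, bonded to N3 in the reactant. The substrate's nitrogen shows an N3-H3 length of 1.05 Å at the reactant end of the path and N3-H3 measuring 1.48 Å at the saddle. N7-H7 at the transition state, 1.14 Å, is shorter than N3-H3, 1.48 Å. The calculation assigns an N3-H3 bond order of 0.25 in the transition structure and an H3-O9 bond order of 0.61. Around O9 the computed structures have H3-O9 measuring 0.98 Å at the path's product end and H3-O9 measuring 1.09 Å at the transition state. The guess of 1.40 Å for H3-O9 is 0.31 Å longer than the calculated value. The potential was fitted to ωB97M-V/def2-TZVPD. The energy of the saddle point was lowered by three tenths of a kcal/mol, a shift fitted to DFT on steps of this kind. Electronic energies contain no zero-point energy, and a hydrogen moves in this step.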